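In `N#C/[CH:8]=[CH:9]/[CH:6]=[CH2:4]` a cyano group sits on C8, and C4 at the other end of the chain is a methylene end. In `CC[CH:7]=[S:2]` an ethyl group sits on C7, the carbon double-bonded to S2. The step is drawn as `N#C/[CH:8]=[CH:9]/[CH:6]=[CH2:4].CC[CH:7]=[S:2]>>CC[C@@H:7]1[C@H:8](C#N)[CH:9]=[CH:6][CH2:4][S:2]1`. As drawn, from left to right, this step is a hetero-Diels-Alder reaction of a diene with a thiocarbonyl compound. C8-C7 and C4-S2 are the new bonds, and they close a ring of six atoms: S2, C4, C6, C9, C8 and C7. C9-C6 rises to a double bond, while C8-C9, C6-C4 and C7-S2 each drops to a single bond. In the product, C8 carries the cyano group and C7 the ethyl group, side by side in the ring.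

What number belongs to the saddle point of this step, and what becomes of that number when the kind of energy, the level and the medium are varied? Where does the step end?

What follows is electronic energy at ωB97M-V/def2-TZVP on geometries from B3LYP-D3(BJ)/def2-SVP in the gas phase, with each barrier counted from the separated molecules, wherever nothing else is named. The calculation gives a 10.1 kcal/mol barrier above the separated molecules, in electronic energy at ωB97M-V/def2-TZVP//B3LYP-D3(BJ)/def2-SVP in the gas phase.

The kinds of energy come next. Zero-point energy is the energy that a molecule keeps in its vibrations even at absolute zero. With that term included, the step has an 11.9 kcal/mol barrier above the separated molecules, in electronic energy with zero-point energy at ωB97M-V/def2-TZVP//B3LYP-D3(BJ)/def2-SVP in the gas phase. Enthalpy brings an 11.1 kcal/mol barrier above the separated molecules, in enthalpy at ωB97M-V/def2-TZVP//B3LYP-D3(BJ)/def2-SVP in the gas phase. Free energy opens with a 24.9 kcal/mol barrier above the separated molecules, in free energy (harmonic, 1 atm) at ωB97M-V/def2-TZVP//B3LYP-D3(BJ)/def2-SVP in the gas phase. The treatment of low modes brings a 25.3 kcal/mol barrier above the separated molecules, in free energy (low modes after Grimme, 1 atm) at ωB97M-V/def2-TZVP//B3LYP-D3(BJ)/def2-SVP in the gas phase. The standard state then enters, first with a 23.0 kcal/mol barrier above the separated molecules, in free energy (harmonic, 1 M) at ωB97M-V/def2-TZVP//B3LYP-D3(BJ)/def2-SVP in the gas phase, then with a 23.4 kcal/mol barrier above the separated molecules, in free energy (low modes after Grimme, 1 M) at ωB97M-V/def2-TZVP//B3LYP-D3(BJ)/def2-SVP in the gas phase.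

The geometries can also be kept while the level is exchanged. Level after level on the same structures (the saddle point and the minima on both sides, from B3LYP-D3(BJ)/def2-SVP), the barrier in electronic energy above the separated molecules in the gas phase reads 4.1 kcal/mol at B3LYP-D3(BJ)/def2-SVP, 14.9 kcal/mol at B3LYP/6-31G(d), 2.6 kcal/mol at PBE0-D3(BJ)/def2-SVP, 10.7 kcal/mol at ωB97X-D/6-311+G(d,p) and 10.1 kcal/mol at ωB97M-V/def2-TZVP. Measured against the level of the geometries, going from B3LYP-D3(BJ)/def2-SVP to B3LYP/6-31G(d)//B3LYP-D3(BJ)/def2-SVP, in electronic energy in the gas phase, raises the barrier, counted from the separated molecules, by 10.8 kcal/mol. In the same comparison, going from B3LYP-D3(BJ)/def2-SVP to ωB97X-D/6-311+G(d,p)//B3LYP-D3(BJ)/def2-SVP, in electronic energy in the gas phase, raises the barrier, counted from the separated molecules, by 6.6 kcal/mol. The remaining comparison is this one: going from B3LYP-D3(BJ)/def2-SVP to PBE0-D3(BJ)/def2-SVP//B3LYP-D3(BJ)/def2-SVP, in electronic energy in the gas phase, lowers the barrier, counted from the separated molecules, by 1.5 kcal/mol.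

Two solvents remain, each in two continuum models. For the first solvent, going from the gas phase to a conductor-like polarizable continuum model of acetonitrile at B3LYP-D3(BJ)/def2-SVP, in electronic energy, raises the barrier, counted from the separated molecules, by 1.3 kcal/mol, and going from the gas phase to the SMD (solvation model based on density) continuum model of acetonitrile at B3LYP-D3(BJ)/def2-SVP, in electronic energy, raises the barrier, counted from the separated molecules, by 1.4 kcal/mol. For the second, going from the gas phase to a conductor-like polarizable continuum model of toluene at B3LYP-D3(BJ)/def2-SVP, in electronic energy, moves the barrier, counted from the separated molecules, by 0.6 kcal/mol: the two values count as about the same, and going from the gas phase to the SMD (solvation model based on density) continuum model of toluene at B3LYP-D3(BJ)/def2-SVP, in electronic energy, raises the barrier, counted from the separated molecules, by 1.4 kcal/mol.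

The ring closure leads to the product. The step ends with a reaction energy of -38.7 kcal/mol between the minima at the two ends of the path, in electronic energy at ωB97M-V/def2-TZVP//B3LYP-D3(BJ)/def2-SVP in the gas phase. The geometry's own level gives a reaction energy of -33.4 kcal/mol between the minima at the two ends of the path, in electronic energy at B3LYP-D3(BJ)/def2-SVP in the gas phase.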